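`Fc1cccc([C:6]#[N+:4][O-:3])c1.C[C:9](C)=[CH2:2]`

On seeing the two structures, the forecaster pictured a ring closure in which the three-atom unit O3, N4 and C6 adds across the double bond C9-C2. The forecaster thought that both new bonds would be made in a single event, though to unequal degrees. It reasoned that C6 should be the better acceptor end of that unit, and it reasoned, probably mistakenly, that the two methyl groups should make C9 the more nucleophilic alkene carbon, a role that they normally give to the terminal carbon C2. The forecaster concluded that the carbon-carbon contact would be the tighter of the two at the saddle point, and it thought that the carbon-oxygen contact would stay the longer one. The difference was expected to remain limited, since the forecaster judged the two ends of the three-atom unit to be alike in intrinsic reactivity. For the barrier, the forecaster argued that additions of this type to simple alkenes should be easy. It reasoned that counting from the complex of the two molecules would leave part of the entropy loss still to be paid. It assumed that the aryl group would add some conjugative stabilisation that must be disrupted on the way up. The forecaster expected a strongly energy-releasing reaction, and it inferred that the transition state would be early with both forming bonds still long.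

The drawn structures fix the bookkeeping. In the labelled reaction `Fc1cccc([C:6]#[N+:4][O-:3])c1.C[C:9](C)=[CH2:2]>>C[C:9]1(C)[C:6](c2cccc(F)c2)=[N:4][O:3][CH2:2]1`, partner A is `[O-:3][N+:4]#[C:6]c1cccc(F)c1`, which bears O3, N4 and C6, and partner B is `[CH2:2]=[C:9](C)C`, which bears C2 and C9. C6-C9 forms and O3-C2 forms, so a five-membered heterocycle results, with the two methyl groups on C9 next to the aryl-bearing C6. At the saddle point the reacting atoms make up a ring of five atoms, and the path runs in one stage.

Geometry comes next. The optimised saddle point has C6-C9 measuring 2.23 Å at the transition state, against C6-C9 measuring 1.53 Å at the product end of the path. The blind forecast of 2.20 Å for C6-C9 at the transition state came out 0.03 Å too short, which counts as a hit. The other new contact appears as O3-C2 measuring 2.23 Å, to be set beside O3-C2 measuring 1.43 Å at the product end of the path. For the carbon-oxygen distance, the blind forecast of 2.40 Å for O3-C2 at the transition state came out 0.17 Å too long.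

How far has the bonding come at this point? Here by bond order is meant the Wiberg bond order in the IAO basis, by charge the IAO charge, at B3LYP-D3(BJ)/def2-SVP. In these terms the bond order of C6-C9 at the transition state, 0.29, and that of O3-C2, 0.27, are about the same, and on average the two forming bonds stand at 30% of their change in bond order at the transition state. Within the two partners the calculation finds C6-N4 with a bond order of 2.06 and C9-C2 with a bond order of 1.58. As to the position of the saddle point along the path, the blind forecast that the transition state would be early holds: this is an early transition state.

The energies remain, and energies are given in free energy (low modes after Grimme, 1 M) at ωB97M-V/def2-TZVP//B3LYP-D3(BJ)/def2-SVP in the gas phase, unless something else is named, and a barrier is counted from the complex of the two partners. Splitting the climb into its parts, the 22.4 kcal/mol of electronic energy to distort partner A, the 7.6 kcal/mol of electronic energy to distort partner B and the electronic interaction energy of -16.6 kcal/mol between them add up to the barrier of 13.4 kcal/mol in electronic energy above the separated molecules at B3LYP-D3(BJ)/def2-SVP in the gas phase. Between the two ends of the path lies a reaction energy in free energy (low modes after Grimme, 1 M) between the minima at the two ends of the path at ωB97M-V/def2-TZVP//B3LYP-D3(BJ)/def2-SVP in the gas phase that comes to -35.5 kcal/mol. The climb itself comes out as a barrier of 24.1 kcal/mol in free energy (low modes after Grimme, 1 M) above the complex of the two partners at ωB97M-V/def2-TZVP//B3LYP-D3(BJ)/def2-SVP in the gas phase. The blind forecast of 19.0 kcal/mol for the barrier in free energy (low modes after Grimme, 1 M) above the complex of the two partners at ωB97M-V/def2-TZVP//B3LYP-D3(BJ)/def2-SVP in the gas phase came out 5.1 kcal/mol too low.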